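`Clc1ccc([N:5]=[N+:1]=[N-:3])cc1.CC(=O)[C:2]#[CH:8]`

We have two bonds to make and none to break, N5-C2 and N3-C8, and the whole job stands on the board as `Clc1ccc([N:5]=[N+:1]=[N-:3])cc1.CC(=O)[C:2]#[CH:8]>>CC(=O)[c:2]1[n:5](-c2ccc(Cl)cc2)[n:1][n:3][cH:8]1`. As drawn, from left to right, this step is a 1,3-dipolar cycloaddition of an azide to an alkyne. Let us read the drawing slowly. On the left, N5 is the azide nitrogen that carries the chlorophenyl ring, N1 is the middle nitrogen with the formal plus charge, and N3 is the end nitrogen with the formal minus charge. On the alkyne, C2 carries the acetyl group and C8 carries the hydrogen. N5 goes to C2 and N3 goes to C8, so the product has a five-membered ring of C2, N5, N1, N3 and C8, with the acetyl group on the carbon next to the nitrogen that bears the chlorophenyl ring.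

Two questions are open for us. How high is the saddle point between these two sides? And how far does that number differ from level to level, with the structures left as they are? The saddle point and the minima on both sides were optimised at B3LYP-D3(BJ)/def2-SVP, and every other level we try is a single point on those geometries. The level is B3LYP-D3(BJ)/def2-SVP in the gas phase, the energies are given in electronic energy and a barrier is counted from the separated molecules, unless something else is named.

How high, then? Our starting number for the step is a barrier of 10.4 kcal/mol at B3LYP-D3(BJ)/def2-SVP in the gas phase, in electronic energy, above the separated molecules. Across the whole arrow, the calculation finds a -73.4 kcal/mol reaction energy at B3LYP-D3(BJ)/def2-SVP in the gas phase, in electronic energy, between the separate, relaxed molecules of the two sides.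

Now we keep the structures and change the level. We open the list with the name that stands nearest on the board. Here the step shows a barrier of 16.3 kcal/mol at B3LYP/6-31G(d)//B3LYP-D3(BJ)/def2-SVP in the gas phase, in electronic energy, above the separated molecules. Beside it we write a -68.0 kcal/mol reaction energy at B3LYP/6-31G(d)//B3LYP-D3(BJ)/def2-SVP in the gas phase, in electronic energy, between the separate, relaxed molecules of the two sides. From B3LYP-D3(BJ)/def2-SVP to B3LYP/6-31G(d)//B3LYP-D3(BJ)/def2-SVP the barrier, counted from the separated molecules, rises by 5.9 kcal/mol; both barriers are in electronic energy in the gas phase.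

What do we get from the next name? The step carries a barrier of 13.0 kcal/mol at PBE0-D3(BJ)/def2-TZVP//B3LYP-D3(BJ)/def2-SVP in the gas phase, in electronic energy, above the separated molecules. Across the arrow we note a -75.9 kcal/mol reaction energy at PBE0-D3(BJ)/def2-TZVP//B3LYP-D3(BJ)/def2-SVP in the gas phase, in electronic energy, between the separate, relaxed molecules of the two sides. From B3LYP-D3(BJ)/def2-SVP to PBE0-D3(BJ)/def2-TZVP//B3LYP-D3(BJ)/def2-SVP the barrier, counted from the separated molecules, rises by 2.6 kcal/mol; both barriers are in electronic energy in the gas phase.

Let us turn to the next name and ask the same two things. The saddle point comes out with a barrier of 16.4 kcal/mol at M06-2X/6-311+G(d,p)//B3LYP-D3(BJ)/def2-SVP in the gas phase, in electronic energy, above the separated molecules. The two sides of the arrow stand at a -72.5 kcal/mol reaction energy at M06-2X/6-311+G(d,p)//B3LYP-D3(BJ)/def2-SVP in the gas phase, in electronic energy, between the separate, relaxed molecules of the two sides. From B3LYP-D3(BJ)/def2-SVP to M06-2X/6-311+G(d,p)//B3LYP-D3(BJ)/def2-SVP the barrier, counted from the separated molecules, rises by 6.0 kcal/mol; both barriers are in electronic energy in the gas phase.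

One name remains on our list. For the saddle point we now write a barrier of 18.5 kcal/mol at ωB97X-D/def2-TZVP//B3LYP-D3(BJ)/def2-SVP in the gas phase, in electronic energy, above the separated molecules. The arrow carries a -71.8 kcal/mol reaction energy at ωB97X-D/def2-TZVP//B3LYP-D3(BJ)/def2-SVP in the gas phase, in electronic energy, between the separate, relaxed molecules of the two sides. From B3LYP-D3(BJ)/def2-SVP to ωB97X-D/def2-TZVP//B3LYP-D3(BJ)/def2-SVP the barrier, counted from the separated molecules, rises by 8.1 kcal/mol; both barriers are in electronic energy in the gas phase.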